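Reading `[CH2:5]=[C:4](C)[O:9][CH2:3]/[CH:6]=[CH:1]/c1ccccc1` off the page: a methyl group sits on C4, and the phenyl group sits on C1. C4 also carries O9 and is double-bonded to C5, a methylene end with hydrogens alone. O9 links C4 to C3, a methylene carbon, and this makes the molecule an ether. C3 is joined to C6, which bears one hydrogen, and C6 is double-bonded to C1, which bears one hydrogen beside its phenyl group. The double bond at C6 and C1 is drawn with C3 and the phenyl group on opposite sides.

The chain of reacting atoms runs C5, C4, O9, C3, C6, C1, with C5 and C1 as its two ends. The methyl group therefore stands on an inner atom of the chain, and the phenyl group on one end. At the transition state these six atoms form a ring, boat-shaped.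

The whole change, labelled: `C[C:4](=[CH2:5])[O:9][CH2:3]/[CH:6]=[CH:1]/c1ccccc1>>C[C:4]([CH2:5][C@@H:1](c1ccccc1)[CH:6]=[CH2:3])=[O:9]`. In this step C5-C1 forms and O9-C3 breaks. In the same step C4-O9 rises to a double bond and C3-C6 rises to a double bond, while C5-C4 drops to a single bond and C6-C1 drops to a single bond.

The product is the ketone `[CH2:3]=[CH:6][C@@H:1]([CH2:5][C:4](C)=[O:9])c1ccccc1`. The methyl group stays on C4, which is now the carbonyl carbon with O9 as its oxygen. C5 is a methylene link between C4 and C1. The phenyl group stays on C1, which also holds one hydrogen, C5 and C6, and is drawn as a stereocentre of one configuration. C6 and C3 make up a vinyl group on C1, with C3 as its methylene end.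

42 reactions that we have computed ourselves make up a card of this reaction's class: each, as drawn, a Claisen-type [3,3]-sigmatropic rearrangement of an allyl vinyl or allyl aryl ether, sulfide or amine, each with a path that joins its two ends; all of them are computed here along the path that passes through a boat-shaped saddle point, start from a 2,6-disubstituted allyl vinyl ether, and vary in the (E) group on the end carbon of the allyl part, with a methyl group on the oxygen-bearing vinyl carbon. The level is ωB97M-V/def2-TZVP//B3LYP-D3(BJ)/def2-SVP in the gas phase, the energies are electronic, and a barrier counts from the minimum at the reactant end of the path. The card's barriers have a median of 34.9 kcal/mol; eight of ten lie between 33.7 kcal/mol and 35.5 kcal/mol. The card's test on itself: each member is left out in turn and given the median of the others; the mean absolute error is 0.5 kcal/mol, and 98% of the estimates lie within two kcal/mol. This reaction's own estimate, made without it, is 35.0 kcal/mol. Computed for this reaction itself, the barrier is 34.6 kcal/mol. This barrier lies inside the span in which eight of ten of the card's barriers lie. The estimate is 0.4 kcal/mol too high; this miss is about as large as the card's mean error, 0.5 kcal/mol. At the saddle point, for C5-C1 eight of ten of the card's reactions have 2.38 Å to 2.45 Å, the card estimates 2.42 Å, and the calculation gives 2.45 Å; for O9-C3 eight of ten of the card's reactions have 1.93 Å to 2.02 Å, the card estimates 1.97 Å, and the calculation gives 2.02 Å. Judged by how far the bond changes have come, the transition state is central.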